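Exam question: what does the step `C/[N+:7]([CH2-:1])=[CH:2]/C#N.Br[C:9]#[CH:8]>>C[N:7]1[CH2:1][CH:8]=[C:9](Br)[C@@H:2]1C#N` make, and which bonds does it change?

In `[CH2-:1]/[N+:7](C)=[CH:2]\C#N`, C2 carries the cyano group and one hydrogen, and C1 is a methylene end with the formal negative charge; both are bonded to N7, which carries the methyl group and the formal positive charge. In `[CH:8]#[C:9]Br`, C9 carries the bromine and C8 carries one hydrogen. The step drawn here, read from left to right, is a 1,3-dipolar cycloaddition of an azomethine ylide to an alkyne.

The product `C[N:7]1[CH2:1][CH:8]=[C:9](Br)[C@@H:2]1C#N` has a ring of five atoms: N7, C1, C8, C9 and C2. New on this side are C2-C9 and C1-C8, and no drawn bond is gone. C9-C8, triple in the alkyne, drops to a double bond. The double bond between the nitrogen and the cyano-bearing carbon is a single bond in the product. Both formal charges are absent from the product, where C2 is drawn as a stereocentre.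

One set of geometries, optimised at B3LYP-D3(BJ)/def2-SVP, serves both levels; by reaction energy is meant the difference between the separate, relaxed molecules of the two sides; electronic energies in the gas phase are used throughout. For this step the calculation gives a reaction energy of -78.4 kcal/mol at B3LYP-D3(BJ)/def2-SVP and of -82.0 kcal/mol at ωB97M-V/def2-TZVP; that is a shift of -3.6 kcal/mol. Within the class, over 482 counted steps, the shift has its median at -3.8 kcal/mol; -5.5 kcal/mol to -1.4 kcal/mol holds eight of ten; this step is among those counted and lies inside that span. With a further step of this class in hand, the class's rule gives that step's reaction energy at ωB97M-V/def2-TZVP as the one at B3LYP-D3(BJ)/def2-SVP less 3.8 kcal/mol, give or take 2.4 kcal/mol, as far as that span reaches from the median; the margin tells how well the one level can stand in for the other in this class, not how accurate either is. Applied to this step, the rule turns -78.4 kcal/mol into -82.2 kcal/mol (less 3.8 kcal/mol); at ωB97M-V/def2-TZVP the calculation gives -82.0 kcal/mol, 0.2 kcal/mol away, inside the margin.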